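How far does reasoning from the structures alone get for the step `C[c:5]1[cH:8][cH:7]c(=O)o[cH:1]1.CS[C:9]#[C:6]C>>CS[C:9]1=[C:6](C)[C@H:1]2OC(=O)[C@@H:7]1[CH:8]=[C:5]2C`?

Let us take it slowly, beginning where the forecaster began. The forecaster pictured the ring as a four-atom diene with C1 and C7 as its ends. As drawn, from left to right, this step is a Diels-Alder reaction of a 2-pyrone with an alkyne. Partner A is `C[c:5]1[cH:8][cH:7]c(=O)o[cH:1]1`, which bears C1, C5, C7 and C8, and partner B is `C[C:6]#[C:9]SC`, which bears C6 and C9.

Now look at the drawing. C1 carries the ring oxygen, C5 carries a methyl group, and C7 sits next to the carbonyl carbon. On the alkyne, C9 carries the sulfur and C6 carries a methyl group. In the product, C1-C6 and C7-C9 are new bonds, and the ring oxygen and the carbonyl carbon stay on as a bridge.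

The forecaster reasoned that the ring would give up stabilisation on reacting. It also reasoned that an alkyne with only mild activation would be a poor partner for this diene. From these two points it guessed a value for the barrier. The forecaster argued that the methylthio group would make C6 the more nucleophilic end of the triple bond. It inferred that C1 would be the more electrophilic end of the diene. The forecaster expected C1-C6 to be the shorter forming bond and C7-C9 the longer one, and it guessed a length for each. The forecaster reasoned that neither bond would be close to formed and that the diene would be only partly deformed, so it judged that the transition state would be central.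

Now let us turn to the calculation and begin at the saddle point. The calculation locates it with a single imaginary frequency of 463i cm-1, and along the path the bonds change in one stage. Of the two forming bonds, the optimised structure has a C7-C9 distance of 2.44 Å at the transition state. The forecast of 2.45 Å for C7-C9 was 0.01 Å too long, which counts as a hit. The other new bond shows a C1-C6 distance of 2.11 Å. The forecast of 2.15 Å for C1-C6 was 0.04 Å too long, which counts as a hit. The path closes with a C7-C9 distance of 1.53 Å at the product end of the path and a C1-C6 distance of 1.53 Å.

How far have the bonds come at the saddle point? Charges are IAO charges and bond orders are Wiberg bond orders in the IAO basis, at B3LYP-D3(BJ)/def2-SVP. The computed structure has a bond order of 0.25 for C7-C9 at the transition state and a bond order of 0.39 for C1-C6. Inside the ring of partner A stand a bond order of 1.42 for C8-C5, a bond order of 1.43 for C7-C8 and a bond order of 1.32 for C5-C1. The alkyne bond comes with a bond order of 2.32 for C9-C6. C7-C9 stands at 25% of its change in bond order, and C1-C6 stands at 40% of its change in bond order. On average the two forming bonds stand at 33% of their change in bond order, with a synchronicity of 0.77 at the transition state. The blind forecast that the transition state would be central does not hold: the saddle point is early.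

What about the orbitals and the charge? The gap from the HOMO of partner B to the LUMO of partner A at B3LYP-D3(BJ)/def2-SVP, 4.0 eV, is smaller than the gap from the HOMO of partner A to the LUMO of partner B at B3LYP-D3(BJ)/def2-SVP, 6.7 eV. At the saddle point, partner B has given up 0.04 e of charge at the transition state, and partner A has taken up 0.04 e of charge at the transition state.

That brings us to the energies, and here is the convention for them: what follows is electronic energy at ωB97X-D/def2-TZVP on geometries from B3LYP-D3(BJ)/def2-SVP in the gas phase wherever nothing else is named, with each barrier counted from the complex of the two partners. To reach the saddle point the partners pay for distortion: the electronic distortion energy of partner B at B3LYP-D3(BJ)/def2-SVP in the gas phase, 17.2 kcal/mol, is smaller than that of partner A, 20.2 kcal/mol. Against that stands an electronic interaction energy of -18.3 kcal/mol between the two distorted partners at the transition state at B3LYP-D3(BJ)/def2-SVP in the gas phase. The whole step has a reaction energy in electronic energy between the minima at the two ends of the path at ωB97X-D/def2-TZVP//B3LYP-D3(BJ)/def2-SVP in the gas phase that comes to -31.4 kcal/mol.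

And how high is the climb itself? Keeping the structures of the saddle point and of the minima on both sides as B3LYP-D3(BJ)/def2-SVP gave them, the barrier in electronic energy above the complex of the two partners in the gas phase is 28.1 kcal/mol at B3LYP-D3(BJ)/def2-SVP, 29.2 kcal/mol at B3LYP-D3(BJ)/def2-TZVP, 26.1 kcal/mol at PBE0-D3(BJ)/def2-TZVP, 31.9 kcal/mol at ωB97X-D/6-311+G(d,p) and 33.0 kcal/mol at ωB97X-D/def2-TZVP. The blind forecast of 27.0 kcal/mol for the barrier in electronic energy above the complex of the two partners at ωB97X-D/def2-TZVP//B3LYP-D3(BJ)/def2-SVP in the gas phase was 6.0 kcal/mol too low.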